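`CO[C:9](=[O:6])[CH-:8][N+:7]#[C:1]c1ccc(F)cc1>>CO[c:9]1[o:6][c:1](-c2ccc(F)cc2)[n:7][cH:8]1`

`CO[C:9](=[O:6])[CH-:8][N+:7]#[C:1]C(F)F>>CO[c:9]1[o:6][c:1](C(F)F)[n:7][cH:8]1`

The two reactions drawn here belong to one class: read from left to right, each is a ring closure of a C-acyl nitrile ylide to an oxazole.

Same in both: the ylide carries a methyl ester, with C9 as the carbonyl carbon, O6 as the carbonyl oxygen and a methoxy group on C9. C9 is bonded to C8, a carbon with one hydrogen and the formal minus charge. C8 is bonded to N7, which has the formal plus charge, and N7 is triple-bonded to C1.

The bond changes are the same for both members. C1-O6 forms, and no bond breaks. C9-O6 drops to a single bond. C8-C9 rises to a double bond. C1-N7, triple in the ylide, is drawn as a double bond in the product, which has no formal charges.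

The one group that changes sits directly on C1, a reacting atom that takes the new bond to O6. In the 4-fluorophenyl member, C1 carries a benzene ring with fluorine para to the point of attachment. In the difluoromethyl member, C1 carries a carbon with one hydrogen and two fluorines.

Each product is an oxazole, a five-membered ring with one oxygen and one nitrogen. Its ring runs O6, C1, N7, C8, C9 and back to O6, with the methoxy group on C9, a hydrogen on C8 and the member's own group on C1.

All barriers here are electronic energies in the gas phase; gaps of 1.0 kcal/mol or less are left uncalled; the geometries come from B3LYP-D3(BJ)/def2-SVP for both levels; the two barriers have the same kind of zero: the reactant at its lowest located minimum. The 4-fluorophenyl member's barrier stands at 8.2 kcal/mol and the difluoromethyl member's at 9.7 kcal/mol at B3LYP/def2-SVP; the 4-fluorophenyl member's is the lower by 1.5 kcal/mol. At B3LYP-D3(BJ)/def2-SVP the barrier is 7.1 kcal/mol for the 4-fluorophenyl member and 8.6 kcal/mol for the difluoromethyl member, a gap of 1.5 kcal/mol with the 4-fluorophenyl member as the lower. From B3LYP/def2-SVP to B3LYP-D3(BJ)/def2-SVP the 4-fluorophenyl member's barrier moves by -1.1 kcal/mol and the difluoromethyl member's by -1.1 kcal/mol; the gap, the difluoromethyl member's barrier less the 4-fluorophenyl member's, stays at +1.5 kcal/mol: unchanged to the tenth. With 39 pairs of 40 reactions of this class counted, by size, the median move is 0.5 kcal/mol for a barrier and 0.2 kcal/mol for a gap, and eight gaps of ten move by 0.4 kcal/mol or less; among the 16 pairs with a called gap at B3LYP/def2-SVP the order is the same at B3LYP-D3(BJ)/def2-SVP for 16, the other way round for none and too close to call for none; this pair is one of those counted. With a further pair of the class in view, take the gap at B3LYP/def2-SVP as the estimate of the gap at B3LYP-D3(BJ)/def2-SVP, usually to within 0.4 kcal/mol; a barrier by itself moves by 0.5 kcal/mol in the median, at least twice as far as a gap (0.2 kcal/mol); these numbers are on the change of level alone, not on how true either level is. This pair's gap moves by 0.0 kcal/mol, within the allowance of 0.4 kcal/mol; the pair's order holds: the 4-fluorophenyl member has the lower barrier at B3LYP/def2-SVP and at B3LYP-D3(BJ)/def2-SVP.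

How often such an estimate holds was counted on some computed cases of the class; for further cases it may hold less often.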